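Start with the groups you can read off the drawing of the whole reaction: `C[n:9]1[n:7][n:8][c:1](CC(F)(F)F)[n:2]1>>C[N-:9][N+:2]#[C:1]CC(F)(F)F.[N:7]#[N:8]`. As drawn, from left to right, this step is a loss of dinitrogen from a 2-substituted tetrazole to a nitrile imine. What sits on the reacting atoms? N9 carries a methyl group. C1 carries a methylene carbon, and that methylene bears a trifluoromethyl group. You will find no substituent on N2, N7 or N8. The reactant is a ring of five atoms: N9 is bonded to N7 and N2, C1 is bonded to N8 and N2, and N7 is bonded to N8. Which bonds must break? Two of them: C1-N8 and N9-N7. N7 and N8 leave as dinitrogen, in which N7-N8 is drawn as a triple bond. What remains of the ring? An open chain runs from N9 through N2 to C1, and C1-N2 is drawn there as a triple bond. Now look at the formal charges on that chain: you see a negative one on N9 and a positive one on N2. The barriers told here are electronic energies, all at B3LYP-D3(BJ)/def2-SVP; barriers are heights above the reactant at its lowest located minimum; a solvent model enters by single points alone, on the geometries optimised in the gas phase. This step has a barrier of 45.1 kcal/mol in the gas phase and one of 47.0 kcal/mol in a conductor-like polarizable continuum model of toluene: the change of medium shifts the barrier by +1.9 kcal/mol. Looking at all 274 counted steps of this class, the shift of the barrier has +1.7 kcal/mol as its median and +0.6 kcal/mol to +2.0 kcal/mol as the span of eight in ten; this step, itself counted, lies within that span. Should a further step of the class come up, the barrier in the conductor-like model of toluene is estimated as the one in the gas phase plus 1.7 kcal/mol, in most cases within 1.1 kcal/mol (so far does the span reach from its median); the margin takes up the spread of the shift: how near a continuum model comes to a real solvent is another matter; more than half of the median shift is margin here (1.1 kcal/mol of 1.7 kcal/mol): the direction carries to a further step, the size much less so. With this step's own numbers the rule reads 45.1 kcal/mol plus 1.7 kcal/mol, or 46.8 kcal/mol; in the conductor-like model of toluene the calculation finds 47.0 kcal/mol; the gap, 0.2 kcal/mol, lies inside the margin; had nothing been added, 1.9 kcal/mol would lie between the two.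

How often such an estimate holds was counted on some computed cases of the class; for further cases it may hold less often.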